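A: What the forecaster could see was the drawn reaction, `C[C@H]1[O:2][C@H:6]2C[C@@:4]12C>>C[C@H]1[O+:2]=[C-:6]C[C@H:4]1C`, the list of bonds that change, and the method and medium. What it did not see was any number from the calculation.

B: Then read me the structures as anyone can.

A: In the reactant `C[C@H]1[O:2][C@H:6]2C[C@@:4]12C`, C6 and C4 are bonded to each other and both belong to a ring of three atoms and to a ring of four atoms that holds O2. C6 carries H6. In the product `C[C@H]1[O+:2]=[C-:6]C[C@H:4]1C` there is a single ring of five atoms. C6-C4 breaks, C6-H6 breaks, and C4-H6 forms. C6 is drawn with a negative formal charge and O2 with a positive one, with a double bond between them.

B: The three reacting atoms C6, H6 and C4 make a ring of three at the saddle point. How did the forecaster reason about the barrier?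

A: The forecaster reasoned that turning two ordinary sigma bonds into a divalent carbon would be the dominant cost. It thought that opening the fused bicycle and the oxygen next to C6 would soften that cost. The forecaster judged that the methyl groups and the ring oxygen would trim the barrier slightly.

B: And the look of the transition state?

A: The forecaster argued that the back reaction would be an insertion with almost no barrier of its own. It reasoned that the saddle point should therefore sit close to the product in character. The forecaster expected the fusion bond to be essentially gone there. It pictured the hydrogen as bridging the two carbons, and it thought that the hydrogen would still be partly attached to its old carbon.

B: Geometry, then. What do the reactant bonds look like?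

A: The calculation gives a C6-C4 distance of 1.51 Å in the reactant as the data set optimised it and a C6-H6 distance of 1.09 Å.

B: And at the saddle point?

A: There the calculation gives C4-H6 at 1.29 Å and C6-H6 at 1.43 Å and C6-C4 at 1.90 Å at the transition state. For the two bonds to hydrogen, C6-H6 at the transition state, 1.43 Å, is longer than C4-H6, 1.29 Å. For reference, the calculation gives a C4-H6 distance of 1.10 Å in the product as the data set optimised it.

B: Lengths are one measure. I would like bond orders, with a definition.

A: Throughout, by bond order is meant the Wiberg bond order in the IAO basis, by charge the IAO charge, at B3LYP-D3(BJ)/def2-SVP on the data set's geometries. The calculation gives C4-H6 with a bond order of 0.51 at the transition state, and for the two breaking bonds the bond order of C6-H6 at the transition state, 0.39, and that of C6-C4, 0.43, are about the same.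

B: How far has each bond come?

A: Bond by bond: C4-H6 stands at 54% of its change in bond order at the transition state, C6-H6 stands at 59% of its change in bond order, and C6-C4 stands at 55% of its change in bond order. As an average, the three forming and breaking bonds have made 56% of their change in bond order on average.

B: What about the oxygen?

A: The calculation gives O2-C6 with a bond order of 1.06.

B: Does C6 pick up charge?

A: The calculation gives C6 with a charge of 0.08 e in the reactant as the data set optimised it, and then C6 with a charge of -0.02 e at the transition state. For the hydrogen it gives H6 with a charge of 0.15 e.

B: Now the energies. State the convention.

A: For the energies, barriers are counted from the reactant as the data set optimised it; unless something else is named they are given in enthalpy, in the gas phase, at B97-D3/def2-mSVP. The energies at B97-D3/def2-mSVP are those of the data set of Grambow, Pattanaik and Green; the set checked that the motion of the imaginary mode fits the bonds that change and reports no path followed down from the saddle point; bond orders, charges and any energy named at B3LYP-D3(BJ)/def2-SVP are ours, on the data set's geometries.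

B: How high is the barrier?

A: The calculation gives a barrier of 52.5 kcal/mol in enthalpy at B97-D3/def2-mSVP in the gas phase (above the reactant as the data set optimised it).

B: And the two sides against each other?

A: The calculation gives a reaction energy of 6.0 kcal/mol in enthalpy at B97-D3/def2-mSVP in the gas phase (between the two sides as the data set optimised them).

B: What does the way back cost?

A: For that direction the calculation gives a reverse barrier of 46.5 kcal/mol in enthalpy at B97-D3/def2-mSVP in the gas phase (above the product as the data set optimised it). At this level, that is far above the forecaster's guess of almost no barrier for the back reaction.

B: Verdicts, item by item. The barrier?

A: On the barrier: the blind forecast of 54.0 kcal/mol for the barrier in enthalpy at B97-D3/def2-mSVP in the gas phase (above the reactant as the data set optimised it) came out 1.5 kcal/mol too high, which counts as a hit.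

B: The position of the saddle point?

A: On that item: the blind forecast that the transition state would be late does not hold: this is a central transition state.

B: The old bond to hydrogen?

A: On C6-H6: the blind forecast of 1.35 Å for C6-H6 at the transition state came out 0.08 Å too short, which counts as a hit.

B: And the fusion bond?

A: On C6-C4: the forecast of 2.25 Å for C6-C4 came out 0.35 Å too long.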